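How far can someone get on this step with nothing but the drawn structures in hand?

Let us start with what the forecaster could see and what stayed hidden. It could see the structures, the bonds that change, the level and the medium, and it could see no number of the calculation. Here is the step as drawn: `CC[C:2]#[N+:7][CH2-:5].COC[C:9]#[CH:3]>>CC[C:2]1=[N:7][CH2:5][CH:3]=[C:9]1COC`. As drawn, from left to right, this step is a 1,3-dipolar cycloaddition of a nitrile ylide to an alkyne. Partner A is `[CH2-:5][N+:7]#[C:2]CC`, which bears C2, C5 and N7, and partner B is `[CH:3]#[C:9]COC`, which bears C3 and C9.

Read the drawing slowly with me. Partner A is a chain of three heavy atoms, C2, N7 and C5, with formal charges on N7 and C5 and an ethyl group on C2. Partner B ends in the terminal carbon C3, and its other alkyne carbon, C9, carries the methoxymethyl group. Two bonds form, C2-C9 and C5-C3. The product has a five-membered ring. In that ring C9-C3 and C2-N7 are drawn as double bonds.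

Now follow the forecaster's reasoning. The forecaster reasoned that the ylide should be a strongly nucleophilic dipole. It judged the alkyne to be essentially unactivated, with only a methoxymethyl group to offer. The forecaster concluded that the dipole should donate into the empty orbital of the triple bond. That pairing should give a low barrier that would still stand above the lowest possible. The forecaster thought the methylene end C5 should be the more nucleophilic terminus, which is probably mistaken, since in a simple nitrile ylide that is usually the nitrile carbon, here C2. It expected C5-C3 to be the shorter forming bond at the transition state. It expected C2-C9 to stay longer, with two substituted carbons at its ends. The forecaster reasoned that a strongly exothermic step should reach its transition state early. It pictured both forming bonds still long at that point.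

Now to the calculation. The path runs in one stage, and the saddle point on it has a single imaginary frequency of 320i cm-1.

Take the forming bonds one at a time. The optimised structure has a C2-C9 distance of 2.47 Å at the transition state. The forecast of 2.45 Å for C2-C9 turned out 0.02 Å too short, which counts as a hit. Turn to the methylene end, where the calculation finds a C5-C3 distance of 2.48 Å. The forecast of 2.25 Å for C5-C3 turned out 0.23 Å too short. The path ends with a C2-C9 distance of 1.49 Å at the product end of the path and a C5-C3 distance of 1.50 Å.

How far have these bonds come by the saddle point? To answer that, note that by bond order is meant the Wiberg bond order in the IAO basis, by charge the IAO charge, at B3LYP-D3(BJ)/def2-SVP. The saddle point shows a bond order of 0.19 for C2-C9 at the transition state and a bond order of 0.21 for C5-C3. C2-C9 has made 17% of its change in bond order, and C5-C3 has made 20% of its change in bond order. The two forming bonds have made 18% of their change in bond order on average, alongside a synchronicity of 0.92 at the transition state. The blind forecast that the transition state would be early holds: the transition state is early.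

Next, the charge between the two molecules. Partner A has given up 0.12 e of charge at the transition state, and partner B has taken up 0.12 e of charge at the transition state.

Energies come last. Unless something else is named, an energy here is an electronic energy at M06-2X/def2-TZVP on geometries from B3LYP-D3(BJ)/def2-SVP in the gas phase and a barrier is counted from the separated molecules. Over the whole step, the calculation arrives at a reaction energy of -93.7 kcal/mol in electronic energy between the separate, relaxed molecules of the two sides at M06-2X/def2-TZVP//B3LYP-D3(BJ)/def2-SVP in the gas phase. Each partner pays to change shape, and the electronic distortion energy of partner A at B3LYP-D3(BJ)/def2-SVP in the gas phase, 9.1 kcal/mol, is larger than that of partner B, 5.4 kcal/mol. Holding the partners to each other at the saddle point is an electronic interaction energy of -11.4 kcal/mol between the two distorted partners at the transition state at B3LYP-D3(BJ)/def2-SVP in the gas phase.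

How high is the climb, then? In the calculation, one set of structures, the saddle point and the minima on both sides as optimised at B3LYP-D3(BJ)/def2-SVP, gives a barrier in electronic energy above the separated molecules in the gas phase of 3.2 kcal/mol at B3LYP-D3(BJ)/def2-SVP, 4.6 kcal/mol at B3LYP-D3(BJ)/def2-TZVP, 5.1 kcal/mol at M06-2X/6-311+G(d,p) and 6.0 kcal/mol at M06-2X/def2-TZVP. The blind forecast of 9.0 kcal/mol for the barrier in electronic energy above the separated molecules at M06-2X/def2-TZVP//B3LYP-D3(BJ)/def2-SVP in the gas phase turned out 3.0 kcal/mol too high.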